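`C[C:9]([CH:4]=[CH2:5])=[CH2:1].COC(=O)[C:6](Cl)=[CH2:7]`

Let us start with the ring of six reacting atoms at the saddle point and walk round it: C1, C9, C4, C5, C6, C7, and back to C1. Four of them belong to the diene `[CH2:5]=[CH:4][C:9](=[CH2:1])C`, which carries its methyl group on C9. The other two belong to `[CH2:7]=[C:6](Cl)C(=O)OC`, where C6 bears both the chlorine and the ester group and C7 is a plain methylene end. With labels on, the whole step is `C[C:9]([CH:4]=[CH2:5])=[CH2:1].COC(=O)[C:6](Cl)=[CH2:7]>>COC(=O)[C@:6]1(Cl)[CH2:5][CH:4]=[C:9](C)[CH2:1][CH2:7]1`.

We read the changes off the drawing. C5-C6 forms and C1-C7 forms. C4-C9 rises to a double bond. C5-C4 drops to a single bond, C9-C1 drops to a single bond, and C6-C7 drops to a single bond. The product `COC(=O)[C@:6]1(Cl)[CH2:5][CH:4]=[C:9](C)[CH2:1][CH2:7]1` is a cyclohexene in which C6 has become a stereocentre with four different neighbours. The saddle point we located is the endo one, with the diene s-cis.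

Now we need energies, and a convention for them: unless something else is named, an energy here is an electronic energy at B3LYP-D3(BJ)/def2-SVP in the gas phase, and a barrier is counted from the separated molecules. That is also the level at which the saddle point and the minima on both sides were optimised; every other level we write up is a single point on those same geometries.

How high is the climb at the geometry's own level? The calculation gives a barrier in electronic energy above the separated molecules at B3LYP-D3(BJ)/def2-SVP in the gas phase that comes to 8.7 kcal/mol. And what is returned once the two new bonds are made? We write next to it a reaction energy in electronic energy between the separate, relaxed molecules of the two sides at B3LYP-D3(BJ)/def2-SVP in the gas phase that comes to -50.0 kcal/mol.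

What does the barrier become when we keep the geometries and change the level? We take the two others by basis set. With the first of them we obtain a barrier in electronic energy above the separated molecules at M06-2X/6-31G(d)//B3LYP-D3(BJ)/def2-SVP in the gas phase that comes to 12.1 kcal/mol, and beside it stands a reaction energy in electronic energy between the separate, relaxed molecules of the two sides at M06-2X/6-31G(d)//B3LYP-D3(BJ)/def2-SVP in the gas phase that comes to -54.7 kcal/mol. Against our starting column, in electronic energy in the gas phase, the change from B3LYP-D3(BJ)/def2-SVP to M06-2X/6-31G(d)//B3LYP-D3(BJ)/def2-SVP raises the barrier, counted from the separated molecules, by 3.4 kcal/mol.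

On to the last column of the board. Here the single points yield a barrier in electronic energy above the separated molecules at M06-2X/6-311+G(d,p)//B3LYP-D3(BJ)/def2-SVP in the gas phase that comes to 13.7 kcal/mol, and for the whole step a reaction energy in electronic energy between the separate, relaxed molecules of the two sides at M06-2X/6-311+G(d,p)//B3LYP-D3(BJ)/def2-SVP in the gas phase that comes to -51.0 kcal/mol. Set against the geometry's own level, in electronic energy in the gas phase, the change from B3LYP-D3(BJ)/def2-SVP to M06-2X/6-311+G(d,p)//B3LYP-D3(BJ)/def2-SVP raises the barrier, counted from the separated molecules, by 4.9 kcal/mol.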